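I start with the atoms as drawn. In `[H]/[N:6]=[C:1](C)/[C:5](C)=[CH:2]/O`, N6 carries a hydrogen and is double-bonded to C1. C1 carries a methyl group and is joined to C5. C5 carries a methyl group too and is double-bonded to C2. C2 carries a hydroxyl group and a hydrogen. The other molecule, `C[CH3:7]`, is a plain two-carbon chain, and C7 is one of its carbons, with H7 on it.

Now the product, `C[CH2:7][CH:2](O)/[C:5](C)=[C:1](/C)[NH2:6]`. C7 is bonded to C2, and the former H7 is bonded to N6. I commit to that: C2-C7 forms, N6-H7 forms, and C7-H7 breaks. The chain between them changes as well: C1-N6 drops to a single bond, C5-C1 rises to a double bond, and C2-C5 drops to a single bond. All of this happens in the same step. At the saddle point the reacting atoms form a ring of six atoms: C2, C5, C1, N6, H7 and C7.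

I take the saddle point and the minima on both sides as optimised at B3LYP-D3(BJ)/def2-SVP in the gas phase. Every other level here is a single point on those geometries. Two questions are open. How high is this saddle point? How far does the number differ from level to level?

I begin with the geometry's own level. What follows is electronic energy at B3LYP-D3(BJ)/def2-SVP in the gas phase wherever nothing else is named, with each barrier counted from the separated molecules. The calculation finds a 40.6 kcal/mol barrier in electronic energy above the separated molecules at B3LYP-D3(BJ)/def2-SVP in the gas phase.

Now I keep the geometries and change the level. The next single point brings a 48.2 kcal/mol barrier in electronic energy above the separated molecules at B3LYP/def2-SVP//B3LYP-D3(BJ)/def2-SVP in the gas phase. Going from B3LYP-D3(BJ)/def2-SVP to B3LYP/def2-SVP//B3LYP-D3(BJ)/def2-SVP, in electronic energy in the gas phase, raises the barrier, counted from the separated molecules, by 7.6 kcal/mol.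

One level remains, a different functional with a different basis set. Here I get a 47.1 kcal/mol barrier in electronic energy above the separated molecules at M06-2X/def2-TZVP//B3LYP-D3(BJ)/def2-SVP in the gas phase. Going from B3LYP-D3(BJ)/def2-SVP to M06-2X/def2-TZVP//B3LYP-D3(BJ)/def2-SVP, in electronic energy in the gas phase, raises the barrier, counted from the separated molecules, by 6.5 kcal/mol.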